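The problem as it is set: the reactant `NC(=O)NCCO` breaks up in one step, `N[C:2](=O)[NH:4][CH2:1][CH2:8][OH:5]>>[O:5]=[CH2:8].N[CH:2]=O.[NH:4]=[CH2:1]`, giving `C=O`, `NC=O` and `C=N`. How high is the barrier, and what is the reaction energy? The energies at B97-D3/def2-mSVP are electronic energies in the gas phase, each side as the set optimised it, the molecules of a side together as one complex: the energies and the saddle point come from the data set of Grambow, Pattanaik and Green, which checked that the motion of the imaginary mode fits the bonds that change and reports no path followed down from the saddle point. Ours, at B3LYP-D3(BJ)/def2-SVP on the set's geometries, are the bond orders (Wiberg, IAO basis), the IAO charges and any energy named at that level.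

The solution begins with the drawn structures. H5 sits on the hydroxyl oxygen O5 in the reactant and on the carbonyl carbon C2 in the product, so C2-H5 forms and O5-H5 breaks. C1-C8 breaks and C2-N4 breaks as well, which divides the chain into three pieces. C8-O5 rises to a double bond, and N4-C1 rises to a double bond. The atoms H5, O5, C8, C1, N4 and C2 close a ring of six at the transition state.

The forecaster reasoned that handing a hydrogen to a carbonyl carbon is costly. It reasoned further that C2-N4 has partial double-bond character and should be expensive to stretch. The forecaster thought that the hydroxyl group is a poor donor of hydrogen to carbon, and it expected the cleavage of C1-C8 to add to the cost. The forecaster concluded that the barrier would sit among the costly cyclic fragmentations. For the geometry, the forecaster pictured the hydrogen roughly between O5 and C2, with the new bond to C2 expected to be clearly long. It expected C2-N4 to be stretched substantially though incompletely.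

For the height of the saddle point the calculation gives a barrier of 84.1 kcal/mol above the reactant. On the barrier: the blind forecast of 68.0 kcal/mol for the barrier came out 16.1 kcal/mol too low. For the balance of the two sides the calculation gives a reaction energy that comes to 37.9 kcal/mol. For the back reaction it gives a reverse barrier above the products' complex that comes to 46.2 kcal/mol.

The next question is the geometry of the six-membered ring. The calculation places the four forming and breaking bonds at 1.25 Å for C2-H5 and 1.34 Å for O5-H5 and 1.98 Å for C1-C8 and 2.02 Å for C2-N4 at the transition state. On the new bond to hydrogen: the forecast of 1.38 Å for C2-H5 came out 0.13 Å too long, which counts as a hit. On the bond between carbonyl carbon and nitrogen: the forecast of 1.90 Å for C2-N4 came out 0.12 Å too short, which counts as a hit.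

How far has each bond come? On the hydrogen transfer: C2-H5 and O5-H5 are about equally far along at the transition state. On the two skeletal bonds: C2-N4 is further along than C1-C8 at the transition state. Across the four, on average the four forming and breaking bonds stand at 61% of their change in bond order at the transition state, and the saddle point is late. The calculation also gives a synchronicity of 0.94 at the transition state.

The answer: a barrier of 84.1 kcal/mol above the reactant at B97-D3/def2-mSVP; a reaction energy of 37.9 kcal/mol at B97-D3/def2-mSVP.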